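The forecaster pictured this step as a single pericyclic shift with one transition state and no intermediate. The reactant `FC(F)(F)O[C@@H:6]([C:5]#[CH:9])[O:3][CH:7]=[CH2:1]` carries a vinyl ether and a terminal alkyne on the same carbon, C6, which also bears the trifluoromethoxy group. Six atoms take part: C1, C7, O3, C6, C5 and C9. C1-C9 forms and O3-C6 breaks. In the drawn structures C7-O3 rises to a double bond, C6-C5 rises to a double bond, C1-C7 drops to a single bond, and the triple bond of the alkyne becomes one of the two double bonds of an allene. The product `FC(F)(F)O[CH:6]=[C:5]=[CH:9][CH2:1][CH:7]=[O:3]` is an aldehyde whose chain ends in an allenyl trifluoromethyl ether.

The forecaster reasoned that the substituents would act mainly through C6, the carbon that gives up O3. It thought that a lone pair on the second oxygen at C6 would assist the departure of O3, and that the trifluoromethyl group would damp this help. The forecaster inferred that such assistance should stretch O3-C6 beyond an ordinary single bond while the C1-C9 contact would still be long. It reasoned further that the linear alkyne end C9 would have to bend to accept the new bond, so that the forming bond should be longer than with an alkene partner. The forecaster judged that the new carbonyl group would make the step release energy, which should keep the transition state from being late. For the barrier it expected a value typical of oxygen-to-carbon shifts of this kind, with some lowering by the oxygen at C6. Its guess for the look of the transition state was central.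

The geometry comes first. At the saddle point the reacting atoms form a ring of six atoms. For the new bond the optimised structures have C1-C9 at 1.51 Å at the product end of the path and C1-C9 at 2.12 Å at the transition state. The forecast of 2.25 Å for C1-C9 was 0.13 Å too long, which counts as a hit. The bond to the departing oxygen starts with O3-C6 at 1.39 Å at the reactant end of the path, and the optimised saddle point has O3-C6 at 1.73 Å at the transition state. On this distance, the forecast of 1.98 Å for O3-C6 was 0.25 Å too long.

How far the electrons have moved is a separate question, and it needs a convention: the bond orders are of Wiberg's kind, in the IAO basis and the charges are IAO charges, at B3LYP-D3(BJ)/def2-SVP. The two sigma bonds show a bond order of 0.38 for C1-C9 at the transition state and a bond order of 0.55 for O3-C6. Around the rest of the ring the analysis finds a bond order of 1.32 for C7-O3, a bond order of 1.27 for C6-C5 and a bond order of 1.50 for C1-C7, and the alkyne retains a bond order of 2.44 for C5-C9. As a measure of progress, on average the two forming and breaking bonds stand at 41% of their change in bond order. Along the path the bonds change in one stage, with a synchronicity of 0.92 at the transition state. As to the position of the saddle point, the blind forecast that the transition state would be central holds: the transition state is central.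

The energies remain, and their convention is this: unless something else is named, an energy here is an electronic energy at ωB97M-V/def2-TZVP on geometries from B3LYP-D3(BJ)/def2-SVP in the gas phase, and a barrier is counted from the minimum at the reactant end of the path. The rearrangement has a -20.6 kcal/mol reaction energy in electronic energy between the minima at the two ends of the path at ωB97M-V/def2-TZVP//B3LYP-D3(BJ)/def2-SVP in the gas phase. The climb to the saddle point comes out as a barrier of 30.4 kcal/mol in electronic energy above the minimum at the reactant end of the path at ωB97M-V/def2-TZVP//B3LYP-D3(BJ)/def2-SVP in the gas phase. The blind forecast of 27.0 kcal/mol for the barrier in electronic energy above the minimum at the reactant end of the path at ωB97M-V/def2-TZVP//B3LYP-D3(BJ)/def2-SVP in the gas phase was 3.4 kcal/mol too low.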